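The groups on and next to the reacting atoms can be read directly from the drawn reaction, `COC(=O)[C:1]([C:9](C(F)F)=[CH2:2])=[N+:6]=[N-:3]>>COC(=O)[C:1]1=[C:9](C(F)F)[CH2:2][N:3]=[N:6]1`. In the reactant, C1 is the diazo carbon. It carries the methyl ester group, it is doubly bonded to N6, and its remaining neighbour is C9. C9 bears the difluoromethyl group and is doubly bonded to C2, a methylene end with two hydrogens and no other substituent. N6 is the central nitrogen of the diazo group and has a formal positive charge; N3 is the terminal nitrogen, has a formal negative charge and carries no substituent. The molecule as a whole is neutral. The two substituents therefore stand on neighbouring atoms, the ester group on C1 and the difluoromethyl group on C9, in the middle of the open chain C2, C9, C1, N6, N3. The atoms at the two ends of that chain are C2 and N3.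

The step drawn here, read from left to right, is a 1,5-electrocyclisation of a vinyldiazo compound to a 3H-pyrazole.

Joining the two ends of the chain closes a ring: C2-N3 forms, and this is the one new bond of the step. No bond of the chain breaks. C9-C1 rises to a double bond, and C2-C9 and C1-N6 each drop to a single bond. N6-N3 is drawn as a double bond on both sides of the arrow, so the drawing alone records no change there.

The product is a neutral ring of five atoms, joined in the order C1, C9, C2, N3, N6 and back to C1. The drawn formal charges on N6 and N3 are gone. C2 is now a ring methylene group, bonded to C9 and N3 and still bearing its two hydrogens. N3 and N6 stand side by side in the ring and bear no substituent. C1 still carries the methyl ester group and C9 the difluoromethyl group, and these two ring carbons are now joined by the double bond, with each substituent directly on it.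

A bond's progress is the share made of its change in Wiberg bond order from end to end of the path; the energies, electronic, in the gas phase, at B3LYP-D3(BJ)/def2-SVP, count from the minimum at the reactant end of the path. This step's barrier is 29.0 kcal/mol and its reaction energy -1.9 kcal/mol. The saddle point has C2-N3 at 2.15 Å (bond order 0.46). At the saddle point the forming bond has come 42% of its way; its class, 58 steps computed alike, has a median of 41%, with eight of ten from 38% to 43%: this step lies at the upper edge of that span, within a point of its end. Cut in two at their median reaction energy, -2.4 kcal/mol, these steps part so: the half with the lower reaction energies has its saddle points at a median of 40%, the other half at 42%: in this class the bonds have come less far at the saddle points of the steps with the lower reaction energies; this step is of the half with the higher reaction energies. Three classes, computed alike and ordered by their median reaction energies, each with that median and, behind it, the median of how far the bonds have come at its saddle points: 123 steps of the kind a 1,3-dipolar cycloaddition of an azomethine ylide to an alkyne: -67.2 kcal/mol, 21%; 53 steps of the kind a [2+2] cycloaddition of a ketene with an alkene to a cyclobutanone: -28.4 kcal/mol, 41%; this step's own class, 58 steps: -2.4 kcal/mol, 41%. A next step of this step's class has 3 points to allow for around the class's median: eight of ten or more of its steps keep within that; less far the lower that next step's reaction energy. At the more reliable ωB97M-V/def2-TZVP the median reaction energy for this step's class would be about -9 kcal/mol in place of -2.4 kcal/mol.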